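Two amino groups and a hydroxymethyl group sit on the carbon chain of the reactant, and the reaction as drawn is `C=[C:8](/[C:6](N)=[CH:1]\[NH2:9])[CH2:4]O>>O[CH3:4].[H]/[N:9]=[CH:1]/[C:6](N)=[C:8]=C`. The class of this step gathers steps that start from one molecule, drawn from a public data set and recomputed alike, in each of which, as here, a carbon-hydrogen bond forms, a carbon-carbon bond breaks, a hydrogen-nitrogen bond breaks, a carbon-carbon single bond becomes a double bond, a carbon-nitrogen single bond becomes a double bond and a carbon-carbon double bond becomes a single bond. The class takes in which changing bonds share an atom and leaves out all else in a structure; in size the members go up to 9 non-hydrogen atoms. The reactant is a diene: C8 carries a terminal methylene group through a double bond and the hydroxymethyl carbon C4 through a single bond, while C6 carries an amino group and a double bond to C1. C1 bears one hydrogen and the amino nitrogen N9, and C4 bears a hydroxyl group and two hydrogens. At the saddle point the reacting atoms H9, N9, C1, C6, C8 and C4 form a ring of six atoms. N9-H9 breaks and C4-H9 forms, which passes H9 from the amino nitrogen to C4. C4-C8 breaks in the same step and leaves C4 with its hydroxyl group as methanol, `CO`. The other product, `[H]/[N:9]=[CH:1]/[C:6](N)=[C:8]=C`, is new in its carbon and nitrogen framework: N9-C1 rises to a double bond, C6-C8 rises to a double bond and C6-C1 drops to a single bond. N9 now bears one hydrogen as an imine nitrogen, and C8 bears two double bonds as the middle carbon of an allene. Gas phase, electronic energies, barriers from the minimum at the reactant end of the path; the geometries come from B3LYP-D3(BJ)/def2-SVP. This step's barrier is 82.2 kcal/mol at M06-2X/def2-TZVP and 83.1 kcal/mol at ωB97M-V/def2-TZVP: it moves by +0.9 kcal/mol. For that change the class's median is +0.4 kcal/mol over 30 steps computed alike; eight of ten lie between -0.7 kcal/mol and +1.2 kcal/mol; this step lies inside that span. A small median move, +0.4 kcal/mol: the allowance is what to mind; what carries over to a next step computed alike is the barrier at M06-2X/def2-TZVP plus the class's median, with an allowance of 1.1 kcal/mol, as an estimate of the barrier at ωB97M-V/def2-TZVP: it held in eight of ten or more of these steps. If nothing is added, this step's barrier at M06-2X/def2-TZVP is 0.9 kcal/mol off the one at ωB97M-V/def2-TZVP; the sum with the median, 82.6 kcal/mol, is 0.5 kcal/mol off, within the allowance. This step is itself among the 30 steps counted.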